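Notes to self on this step, as drawn: `C[C:7](C#N)=[N+:2]=[N-:3].C/[N:8]=[CH:1]/CC(F)(F)F>>C[C@@:7]1(C#N)[N:2]=[N:3][N:8](C)[C@H:1]1CC(F)(F)F`.

Groups around the reacting atoms. C7 carries a methyl group and a cyano group, and it is bonded to N2, which in turn is bonded to N3. On the other molecule, C1 carries one hydrogen and a methylene group that leads on to a trifluoromethyl group. N8 is double-bonded to C1 and carries a methyl group. Partner A is `C[C:7](C#N)=[N+:2]=[N-:3]`, which bears N2, N3 and C7, and partner B is `C/[N:8]=[CH:1]/CC(F)(F)F`, which bears C1 and N8.

The step drawn here, read from left to right, is a 1,3-dipolar cycloaddition of a diazo compound to an imine.

Bookkeeping from the drawing: two bonds form, C7-C1 and N3-N8, and these close a five-membered ring of C7, N2, N3, N8 and C1. C7-N2 drops to a single bond, and so does C1-N8. N2-N3 is drawn double on both sides of the arrow, which leaves its fate to the calculation. Open questions: how far have the new bonds come at the transition state, what happens to the old ones, which partner gives electrons, what does bending each partner cost, and how high is the climb?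

Start with the geometry. At the saddle point the reacting atoms form a ring of five atoms, with 2.13 Å for C7-C1 and 2.06 Å for N3-N8 at the transition state. For comparison, the path finishes with a C7-C1 distance of 1.56 Å at the product end of the path and an N3-N8 distance of 1.36 Å.

Now for how far the bonding has moved. The bond orders are of Wiberg's kind, in the IAO basis and the charges are IAO charges, at B3LYP-D3(BJ)/def2-SVP. The bond order of C7-C1 at the transition state, 0.42, and that of N3-N8, 0.38, are about the same. The two forming bonds have made 39% of their change in bond order on average at the transition state, and the saddle point is early. What about the old bonds? The optimised structure has C7-N2 with a bond order of 1.09 at the transition state, C1-N8 with a bond order of 1.49 and N2-N3 with a bond order of 2.32.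

Is there any intermediate between the two ends? The path runs in one stage, and the saddle point carries a single imaginary frequency of 416i cm-1.

Which way does charge go? Partner A has given up 0.06 e of charge at the transition state, and partner B has taken up 0.06 e of charge at the transition state.

Energies come next. Unless something else is named, an energy here is an electronic energy at ωB97M-V/def2-TZVP on geometries from B3LYP-D3(BJ)/def2-SVP in the gas phase, and a barrier is counted from the separated molecules. How high is the climb? The calculation puts it at a barrier in electronic energy above the separated molecules at ωB97M-V/def2-TZVP//B3LYP-D3(BJ)/def2-SVP in the gas phase that comes to 22.2 kcal/mol.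

What does it cost to bend each partner into its saddle-point shape? The electronic distortion energy of partner A at B3LYP-D3(BJ)/def2-SVP in the gas phase, 27.2 kcal/mol, is larger than that of partner B, 11.9 kcal/mol. Against that cost stands an electronic interaction energy of -19.7 kcal/mol between the two distorted partners at the transition state at B3LYP-D3(BJ)/def2-SVP in the gas phase.

Where does the step end? It finishes with a reaction energy of -25.6 kcal/mol in electronic energy between the separate, relaxed molecules of the two sides at ωB97M-V/def2-TZVP//B3LYP-D3(BJ)/def2-SVP in the gas phase.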